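Can you walk me through what happens in this step, `N#Cc1cccc([S@:7](=O)[O:6][CH2:8][CH:1]=[CH2:4])c1>>N#Cc1cccc([S@@:7](=O)([CH2:4][CH:1]=[CH2:8])=[O:6])c1`?

Gladly, and we begin with the drawing. On the left, the sulfur atom S7 carries three things: an oxygen drawn double-bonded to it, the ring that bears the cyano group, and O6. O6 leads on to the methylene carbon C8, C8 is joined to C1, and C1 carries a double bond to the terminal carbon C4. So the allyl group hangs on sulfur through oxygen. On the right, S7 carries the same ring, two oxygens drawn double-bonded to it, and C4. C4 is joined to C1 by a single bond, and C1 and C8 share the double bond.

The step drawn here, read from left to right, is a [2,3] rearrangement of an allyl sulfinate to an allyl sulfone.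

Now count the changes. C4-S7 forms and C8-O6 breaks: these are the two bonds that the drawing makes and cuts. In the same step, C1-C8 rises to a double bond, C4-C1 drops to a single bond, and O6-S7 rises to a double bond. Read along the chain, the atoms involved are S7, O6, C8, C1 and C4, and at the transition state they form a ring of five atoms. The drawing gives us the atoms and the bonds; the energies and distances along the way come from the calculation.

The path has a single stage. Two conventions will help us read it. Barriers are counted from the minimum at the reactant end of the path; unless something else is named they are given in electronic energy, in the gas phase, at B3LYP-D3(BJ)/def2-SVP. Also, by bond order is meant the Wiberg bond order in the IAO basis, by charge the IAO charge.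

Look at the pair C4-S7 and C8-O6 on the climb: 25% into the stretch of the path in which the bonds change, the electronic energy at B3LYP-D3(BJ)/def2-SVP in the gas phase stands at 32.4 kcal/mol above the minimum at the reactant end of the path; C4-S7 is 2.60 Å long (bond order 0.14), C8-O6 is 1.89 Å long (0.56).

Where does the transition state lie? The transition state lies at 36% of the stretch of the path in which the bonds change. How far have the bonds come there? Judged by how far the bond changes have come at the transition state, 45% on average (under 40% early, over 60% late), the transition state is central; the per cent of the stretch says where it lies on the way, which is another measure. Which of the two drawn bonds has come further at that point? At the transition state, C8-O6 is further along than C4-S7.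

And how high is that transition state? The calculation finds a barrier in electronic energy above the minimum at the reactant end of the path at B3LYP-D3(BJ)/def2-SVP in the gas phase that comes to 34.2 kcal/mol. Beside it stands a barrier in electronic energy above the minimum at the reactant end of the path at ωB97M-V/def2-TZVP//B3LYP-D3(BJ)/def2-SVP in the gas phase that comes to 34.8 kcal/mol.

Then return to C4-S7 and C8-O6: 74% into the stretch of the path in which the bonds change, the electronic energy at B3LYP-D3(BJ)/def2-SVP in the gas phase stands at 24.0 kcal/mol above the minimum at the reactant end of the path; C4-S7 is 2.21 Å long (bond order 0.51), C8-O6 is 2.47 Å long (0.08).

The point at 74% of that stretch is not the path's end: its energy stands 21.2 kcal/mol above the minimum at the product end of the path. The whole step comes with a reaction energy of 2.8 kcal/mol in electronic energy between the minima at the two ends of the path at B3LYP-D3(BJ)/def2-SVP in the gas phase.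

Do C4-S7 and C8-O6 change together or one after the other? Along the path C4-S7 lags behind C8-O6. In figures, C8-O6 is half changed at 30% of the stretch of the path in which the bonds change, and C4-S7 is half changed at 56% of that stretch. Oxidised sulfur needs a larger basis than def2-SVP. This step's reaction energy is better taken from ωB97M-V/def2-TZVP, which on the same geometries gives -11.3 kcal/mol. In electronic energy the step is therefore downhill, not uphill.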